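Start with what the forecaster could see, and what it could not. It saw the open chain `C/[CH:3]=[CH:4]\[C:1](O)=[C:6](\N)O`, the four-membered ring `C[C@H:3]1[CH:4]=[C:1](O)[C@:6]1(N)O`, the list of bonds that change, and the method to be used. It saw no number of the calculation.

What do the drawings tell you? The chain runs from C3 through C4 and C1 to C6. C3 carries a methyl group, C1 a hydroxyl group, and C6 both an amino group and a hydroxyl group. In the product the two ends are joined, and the bond C6-C3 forms. The reacting atoms make a ring of four atoms at the transition state. C6-C1 drops to a single bond, C1-C4 rises to a double bond, and C4-C3 drops to a single bond.

How did the forecast run from there? The forecaster reasoned that the open chain would give up its conjugation on closing. It thought that the donation from the two heteroatom groups on the chain end would be given up as well. The forecaster judged that the nitrogen and oxygen lone pairs could help somewhat at the transition state. It reasoned that the cost of twisting the chain into a small ring should outweigh that help, so the barrier was expected to be very large. The forecaster concluded that an energy-consuming closure should have its transition state on the product side. It expected the two chain ends to have drawn close by then, with the new bond still long.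

Now to the calculation. You need two conventions. On energies: unless something else is named, an energy here is an electronic energy at B3LYP-D3(BJ)/def2-SVP in the gas phase, and a barrier is counted from the minimum at the reactant end of the path. On the electronic structure: charges are IAO charges and bond orders are Wiberg bond orders in the IAO basis.

What does the path look like? The path has a single stage. At the saddle point the calculation gives C6-C3 at 2.25 Å at the transition state and a bond order of 0.44 for C6-C3. The closed ring shows C6-C3 at 1.59 Å at the product end of the path. How far along is the new bond? C6-C3 stands at 44% of its change in bond order at the transition state. For the other three bonds of the ring the calculation gives a bond order of 1.18 for C6-C1, a bond order of 1.52 for C1-C4 and a bond order of 1.32 for C4-C3.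

How high is the climb? The calculation gives a 45.6 kcal/mol barrier in electronic energy above the minimum at the reactant end of the path at B3LYP-D3(BJ)/def2-SVP in the gas phase. For the closure as a whole it gives a reaction energy of 10.2 kcal/mol in electronic energy between the minima at the two ends of the path at B3LYP-D3(BJ)/def2-SVP in the gas phase.

Take the verdicts one at a time. On the barrier: the blind forecast of 42.0 kcal/mol for the barrier in electronic energy above the minimum at the reactant end of the path at B3LYP-D3(BJ)/def2-SVP in the gas phase came out 3.6 kcal/mol too low. On the new bond's length: the blind forecast of 2.15 Å for C6-C3 at the transition state came out 0.10 Å too short, which counts as a hit. On the place of the transition state along the path: the blind forecast that the transition state would be late does not hold: this is a central transition state.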